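The reactant `N=[C:8]=[N:7]C/[CH:4]=[CH:9]\N` is an open chain. At one end stands a carbodiimide unit: the central carbon C8 carries a double bond to a terminal imino nitrogen, which bears a hydrogen, and a second double bond to N7. A methylene group links N7 to the alkene carbon C4. C4 is doubly bonded to C9, and C9 bears a primary amino group. The product `[H]/N=[C:8]1/[N:7]2C[CH:4]2[CH:9]1N` is bicyclic. In it N7, the methylene carbon and C4 make up a three-membered ring, while C8, N7, C4 and C9 make up a four-membered ring that shares the C4-N7 edge with the small one. The exocyclic imino group remains on C8 and the amino group remains on C9.

Comparing the two drawings gives the bond changes. C9-C8 forms, and C4-N7 forms. C9-C4 drops to a single bond, and N7-C8 drops to a single bond. The reacting atoms form a ring of four atoms at the transition state. Two bonds form in the same step, and several things remain open. How high is the barrier? Where on the path does the transition state lie? Do the two new bonds close together, or one after the other?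

Two conventions are needed to follow the path. For the electronic structure, charges are IAO charges and bond orders are Wiberg bond orders in the IAO basis. For the energies, barriers are counted from the minimum at the reactant end of the path; unless something else is named they are given in electronic energy, in the gas phase, at B3LYP-D3(BJ)/def2-SVP.

The path is followed from the reactant end, with attention on the two contacts that become bonds, the carbon-carbon contact at the carbodiimide carbon and the carbon-nitrogen contact across the methylene bridge. At a point on the climb, 23% into the stretch of the path in which the bonds change, the electronic energy at B3LYP-D3(BJ)/def2-SVP in the gas phase stands at 54.8 kcal/mol above the minimum at the reactant end of the path; C9-C8 is 1.97 Å long (bond order 0.28), C4-N7 is 2.20 Å long (0.08).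

The next thing to look for is the top of the profile. On its location, the transition state lies at 46% of the stretch of the path in which the bonds change. The calculation finds there a barrier of 65.6 kcal/mol in electronic energy above the minimum at the reactant end of the path at B3LYP-D3(BJ)/def2-SVP in the gas phase. A single-point energy on the same geometries yields a barrier of 64.4 kcal/mol in electronic energy above the minimum at the reactant end of the path at ωB97M-V/def2-TZVP//B3LYP-D3(BJ)/def2-SVP in the gas phase.

Beyond the top, the item to watch is the closing of the three-membered ring and how the energy stands once both rings are nearly in place. Close to the product end of the stretch, 98% into the stretch of the path in which the bonds change, the electronic energy at B3LYP-D3(BJ)/def2-SVP in the gas phase stands at 46.5 kcal/mol above the minimum at the reactant end of the path; C9-C8 is 1.52 Å long (bond order 0.94), C4-N7 is 1.69 Å long (0.80).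

There remains the question of the sequence of the two new bonds. In the computed bond orders, along the path C4-N7 lags behind C9-C8.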